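Notes to self on the ketene plus enol ether step. Start with what the forecaster could see: the two drawn structures, the list of bonds that change, the level and the medium, and the questions asked. What the forecaster could see nothing of was any energy, length or bond order from the calculation.

The whole step as drawn is `O=[C:2]=[CH:3]Br.C1CO[CH:1]=[CH:8]C1>>O=[C:2]1[C@@H:3](Br)[C@@H:8]2CCCO[C@H:1]12`. To fix the names, partner A is `O=[C:2]=[CH:3]Br`, which bears C2 and C3, and partner B is `[CH:8]1=[CH:1]OCCC1`, which bears C1 and C8. In partner A the carbon C2 lies between the carbonyl oxygen and C3, and C3 carries the bromine. In partner B the carbon C1 is bonded to the ring oxygen, and C8 is the other alkene carbon, bonded to a ring methylene. Two bonds form, C2-C1 and C3-C8, and they close a four-membered ring fused onto the six-membered ring that holds the oxygen. The product is `O=C1[C@@H](Br)[C@@H]2CCCO[C@H]12`.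

Now the forecast, shortened. The forecaster reasoned that C2 is the electrophilic site of the ketene. It reasoned that the ring oxygen pushes electron density onto C8, so that the natural pairing would send C2 to C8. The path asked about joins C2 to C1, and the forecaster argued that positive character would then build up on C8, where no heteroatom could stabilise it. The forecaster concluded that the oxygen's help would be wasted, and it expected this regiochemistry to be harder than the other one; its guessed barrier was set with that in mind.

On geometry, the forecaster pictured C2 coming in on the alkene early, with C2-C1 expected to be the tighter contact. The C3-C8 contact was expected to stay open, since the forecaster thought the ketene terminus would swing in only once the other bond had largely formed. The forecaster thought that bromine would delay that second closure a bit, and that it would also make C2 more electrophilic and so keep C2-C1 tight. Weighing one formed bond against one open bond, the forecaster judged that the transition state would be central.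

Now the calculation, starting with geometry. The optimised saddle point has a single imaginary frequency of 307i cm-1. For the bond to the bromine-bearing carbon it has C3-C8 at 2.50 Å at the transition state. On this distance, the forecast of 2.55 Å for C3-C8 is 0.05 Å longer than the calculated value and counts as a hit. The bond from the ketene's middle carbon comes out with C2-C1 at 1.73 Å. The forecast of 1.95 Å for C2-C1 is 0.22 Å longer than the calculated value. Both end up alike in the cyclobutanone, with C3-C8 at 1.55 Å at the product end of the path and C2-C1 at 1.55 Å.

Next question for my notes: how far along is each bond in terms of bonding? A convention to write down once: the bond orders are of Wiberg's kind, in the IAO basis and the charges are IAO charges, at B3LYP-D3(BJ)/def2-SVP. With that, the bond order of C2-C1 at the transition state, 0.62, is larger than that of C3-C8, 0.30. Measured against the product, C2-C1 has covered 68% of the way to its product bond order at the transition state, while C3-C8 has covered 31% of the way to its product bond order. The imaginary mode is split in the same sense: C2-C1 makes up 72% of the stretching of the two forming bonds in the imaginary mode. For the pair as a whole, the two forming bonds have made 49% of their change in bond order on average at the transition state, and the computed structure has a synchronicity of 0.63 at the transition state. Regarding the place of the saddle point along the path, the blind forecast that the transition state would be central holds: the saddle point is central.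

Charge flow is worth a line too: partner A has taken up 0.27 e of charge at the transition state. The orbital gaps go with that direction, because the gap from the HOMO of partner A to the LUMO of partner B at B3LYP-D3(BJ)/def2-SVP, 7.4 eV, is larger than the gap from the HOMO of partner B to the LUMO of partner A at B3LYP-D3(BJ)/def2-SVP, 3.6 eV.

Finally the energies. Convention again, once: the level is ωB97M-V/def2-TZVP//B3LYP-D3(BJ)/def2-SVP in the gas phase and the energies are given in free energy (harmonic, 1 M), unless something else is named; a barrier is counted from the complex of the two partners. What does it cost to bend each partner into its shape at the saddle point? Here the 31.2 kcal/mol of electronic energy to distort partner A, the 15.2 kcal/mol of electronic energy to distort partner B and the electronic interaction energy of -24.6 kcal/mol between them add up to the barrier of 21.8 kcal/mol in electronic energy above the separated molecules at B3LYP-D3(BJ)/def2-SVP in the gas phase. The reaction itself has a reaction energy in free energy (harmonic, 1 M) between the minima at the two ends of the path at ωB97M-V/def2-TZVP//B3LYP-D3(BJ)/def2-SVP in the gas phase that comes to -16.1 kcal/mol. The climb to the saddle point comes out as a barrier of 36.0 kcal/mol in free energy (harmonic, 1 M) above the complex of the two partners at ωB97M-V/def2-TZVP//B3LYP-D3(BJ)/def2-SVP in the gas phase. Set beside that number, the blind forecast of 24.0 kcal/mol for the barrier in free energy (harmonic, 1 M) above the complex of the two partners at ωB97M-V/def2-TZVP//B3LYP-D3(BJ)/def2-SVP in the gas phase lies 12.0 kcal/mol under the calculated value.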